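Let us begin with what stands on the board. On the left is the diene `[CH2:1]=[CH:9][C:5](=[CH2:2])C(F)(F)F`, a chain of four carbons running C1, C9, C5, C2. C5 bears the trifluoromethyl group and is bonded to C9 and to C2, while C1 and C2 are the two methylene ends. Its partner is `O=C1[CH:6]=[CH:3]C(=O)C(Br)=C1`, a six-membered ring with two carbonyl groups. C3 and C6 each carry one hydrogen, and each is bonded to a carbonyl carbon. The bromine stands on the other ring double bond.

As drawn, from left to right, this step is a Diels-Alder reaction.

Two bonds form, C1-C3 and C2-C6. C1-C9, C5-C2 and C3-C6 each drop to a single bond, and C9-C5 rises to a double bond. The reacting atoms form a ring of six atoms, and the path we follow is the exo one.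

What would one look for from these structures alone? The forecaster reasoned that the two carbonyl groups and the bromine would pull electron density out of the C3-C6 double bond. The forecaster thought that the trifluoromethyl group would make the diene a poorer donor, and that the barrier should sit somewhat above that of the parent diene. The forecaster reasoned that the reaction should release energy, since two pi bonds would be traded for two sigma bonds.

Before any energy goes on the board, one convention: barriers are counted from the separated molecules; unless something else is named they are given in electronic energy, in the gas phase, at ωB97M-V/def2-TZVP//B3LYP-D3(BJ)/def2-SVP. For this saddle point the calculation gives a barrier of 14.9 kcal/mol in electronic energy above the separated molecules at ωB97M-V/def2-TZVP//B3LYP-D3(BJ)/def2-SVP in the gas phase. The blind forecast of 17.5 kcal/mol for the barrier in electronic energy above the separated molecules at ωB97M-V/def2-TZVP//B3LYP-D3(BJ)/def2-SVP in the gas phase came out 2.6 kcal/mol too high. Over on the product side, we arrive at a reaction energy in electronic energy between the separate, relaxed molecules of the two sides at ωB97M-V/def2-TZVP//B3LYP-D3(BJ)/def2-SVP in the gas phase that comes to -47.7 kcal/mol. The blind forecast of -36.0 kcal/mol for the reaction energy in electronic energy between the separate, relaxed molecules of the two sides at ωB97M-V/def2-TZVP//B3LYP-D3(BJ)/def2-SVP in the gas phase came out 11.7 kcal/mol too high.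

One saddle point can carry several barriers, all of them correct as stated. Let us keep the geometries and change only the method. With the saddle point and the minima on both sides kept as optimised at B3LYP-D3(BJ)/def2-SVP, the barrier in electronic energy above the separated molecules in the gas phase comes to 8.0 kcal/mol at B3LYP-D3(BJ)/def2-SVP, 11.5 kcal/mol at B3LYP-D3(BJ)/def2-TZVP, 14.7 kcal/mol at M06-2X/def2-TZVP, 15.6 kcal/mol at ωB97X-D/def2-TZVP and 14.9 kcal/mol at ωB97M-V/def2-TZVP.

Now we take the shifts one at a time. The change of basis set comes up first: set against B3LYP-D3(BJ)/def2-SVP, B3LYP-D3(BJ)/def2-TZVP//B3LYP-D3(BJ)/def2-SVP raises the barrier, counted from the separated molecules, by 3.5 kcal/mol, both in electronic energy in the gas phase. Then we change the functional: set against B3LYP-D3(BJ)/def2-SVP, M06-2X/def2-TZVP//B3LYP-D3(BJ)/def2-SVP raises the barrier, counted from the separated molecules, by 6.6 kcal/mol, both in electronic energy in the gas phase. One more functional goes on the board: set against B3LYP-D3(BJ)/def2-SVP, ωB97X-D/def2-TZVP//B3LYP-D3(BJ)/def2-SVP raises the barrier, counted from the separated molecules, by 7.5 kcal/mol, both in electronic energy in the gas phase.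

Last come the continuum media, which we also take one at a time. Going from the gas phase to a conductor-like polarizable continuum model of acetonitrile at B3LYP-D3(BJ)/def2-SVP, in electronic energy, moves the barrier, counted from the separated molecules, by 0.8 kcal/mol, which counts as about the same. Going from the gas phase to the SMD (solvation model based on density) continuum model of acetonitrile at B3LYP-D3(BJ)/def2-SVP, in electronic energy, lowers the barrier, counted from the separated molecules, by 1.2 kcal/mol. Going from the gas phase to a conductor-like polarizable continuum model of toluene at B3LYP-D3(BJ)/def2-SVP, in electronic energy, moves the barrier, counted from the separated molecules, by 0.4 kcal/mol, which counts as about the same. Going from the gas phase to the SMD (solvation model based on density) continuum model of toluene at B3LYP-D3(BJ)/def2-SVP, in electronic energy, moves the barrier, counted from the separated molecules, by 0.1 kcal/mol, which counts as about the same.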